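Which bonds change when the two molecules of `[N-:2]=[N+:3]=[O:9].CC(C)OC(=O)[CH:1]=[CH2:7]>>CC(C)OC(=O)[C@H:1]1[N:2]=[N:3][O:9][CH2:7]1` combine, and how high is the barrier of this step? On the alkene `CC(C)OC(=O)[CH:1]=[CH2:7]`, the ester group sits directly on C1, which carries one hydrogen as well; the carbonyl carbon is the atom next to C1, and the ester oxygen beyond it bears an isopropyl group. C7, the other carbon of the double bond, is a methylene end with two hydrogens. The partner `[N-:2]=[N+:3]=[O:9]` has no substituent: it is an open chain of three atoms, N2, N3 and O9, with N3 in the middle. N2 at one end carries the formal negative charge, N3 carries the formal positive charge, and O9 stands at the other end with no formal charge. Both links in this chain are drawn as double bonds.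

The step drawn here, read from left to right, is a 1,3-dipolar cycloaddition of nitrous oxide to an alkene.

The two end atoms of the chain, N2 and O9, are the atoms that meet the alkene. Two bonds form: O9-C7 joins the oxygen end of the chain to the methylene end of the alkene, and N2-C1 joins the nitrogen end to the carbon that bears the ester group. O9-N3 drops to a single bond. C7-C1 drops to a single bond. N2-N3 is drawn as a double bond on both sides of the arrow. At the saddle point the reacting atoms form a ring of five atoms, and the ester carbonyl group is s-cis to the reacting C7-C1 double bond. The product `CC(C)OC(=O)[C@H:1]1[N:2]=[N:3][O:9][CH2:7]1` is a five-membered ring with no formal charges, closed by the new bonds O9-C7 and N2-C1. C1 now bears the ester group, one hydrogen, N2 and C7, and is drawn as a stereocentre with one configuration; C7 is a methylene group bonded to O9.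

Both barriers are electronic energies in the gas phase, counted from the separated molecules, on geometries from B3LYP-D3(BJ)/def2-SVP. -2.6 kcal/mol: by so much this step's barrier moves from M06-2X/def2-TZVP, 29.9 kcal/mol, to ωB97M-V/def2-TZVP, 27.3 kcal/mol. For that change the class's median is -3.1 kcal/mol over 75 steps computed alike; eight of ten lie between -3.5 kcal/mol and -2.7 kcal/mol; this step lies over the upper end of that span. What to allow for on a next step of this class computed alike: 0.4 kcal/mol around the barrier at M06-2X/def2-TZVP with the class's median added, as in eight of ten or more of these steps. Tried on this step: 26.8 kcal/mol expected, 27.3 kcal/mol found at ωB97M-V/def2-TZVP: off by 0.5 kcal/mol, outside the allowance.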